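`COC(=O)[C@@:7]12[C@@H](C(N)=O)C[C@@H:3]([CH:2]=[CH:8]1)[O:9][C:4]2=O`

Bonds that have to break: C7-C4 and C3-O9, in this reaction: `COC(=O)[C@@:7]12[C@@H](C(N)=O)C[C@@H:3]([CH:2]=[CH:8]1)[O:9][C:4]2=O>>COC(=O)[C:7]1=[CH:8][CH:2]=[CH:3]C[C@@H]1C(N)=O.O=[C:4]=[O:9]`. The step drawn here, read from left to right, is a retro-Diels-Alder loss of carbon dioxide from the bicyclic adduct of a 2-pyrone and an alkene.

Going through the reactant `COC(=O)[C@:7]12[CH:8]=[CH:2][C@H:3](C[C@@H]1C(N)=O)[O:9][C:4]2=O` atom by atom, for my own later use. C7 is a quaternary carbon with four carbon neighbours: the carbonyl carbon of a methyl ester, the lactone carbonyl carbon C4, the alkene carbon C8, and an unlabelled ring carbon that bears a primary carboxamide. C3 carries one hydrogen, O9, the alkene carbon C2 and an unlabelled methylene. That methylene is joined to the carbon bearing the carboxamide, so C7 and C3 are bridgeheads linked by three bridges of two atoms each: C8 and C2 with their double bond, C4 and O9 as the lactone, and the amide-bearing carbon with the methylene. Any two of these bridges, with the bridgeheads, close a six-membered ring.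

Now the step. Two bonds break, and no bond appears between atoms that start out unbonded. With C7-C4 and C3-O9 broken, the lactone bridge leaves as C4 with O9 and its carbonyl oxygen: that is `O=[C:4]=[O:9]`, and O9-C4 rises to a double bond. In the same step C7-C8 rises to a double bond, C2-C3 rises to a double bond, and C8-C2 drops to a single bond. What stays behind is the six-membered carbocycle `COC(=O)[C:7]1=[CH:8][CH:2]=[CH:3]C[C@@H]1C(N)=O`, a conjugated diene with C8-C2 as the link between its two double bonds.

The groups, as drawn. The ester group stays on C7, which ends up as an alkene carbon. The carboxamide stays on the saturated carbon next to C7, and that carbon is the one stereocentre drawn in the product. C8 and C2 each carry one hydrogen and nothing else beyond their ring bonds. C3 keeps its hydrogen and its bond to the methylene. The two breaking bonds differ as drawn: C7-C4 is a carbon-carbon bond at the quaternary carbon with the ester group on it, and C3-O9 is a carbon-oxygen bond at a carbon that bears a hydrogen.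

A bond's progress is the share made of its change in Wiberg bond order from end to end of the path; the energies, electronic, in the gas phase, at B3LYP-D3(BJ)/def2-SVP, count from the minimum at the reactant end of the path. The step has a barrier of 26.7 kcal/mol and a reaction energy of -14.6 kcal/mol. At the saddle point C7-C4 measures 1.88 Å (bond order 0.52) and C3-O9 measures 2.09 Å (bond order 0.30). There the two breaking bonds have come 54% of their way on the mean; in its class, 246 steps computed alike, the median is 54% and eight of ten lie between 53% and 55%: this step lies at that median. These steps split at their median reaction energy, -9.5 kcal/mol: the more downhill half has its saddle points at a median of 54%, the other half at 54%: within a point of each other: in this class the two halves do not part; this step is of the more downhill half. Its class beside two others computed alike, in the order of their median reaction energies; each gives that median and the median of how far the bonds have come at the saddle points: an oxidation of a sulfide or thiophene at sulfur by a peracid, 80 steps: -41.9 kcal/mol, 26%; this step's class, 246 steps: -9.5 kcal/mol, 54%; a [1,5]-sigmatropic hydrogen shift, 648 steps: -1.4 kcal/mol, 49%. Of every 100 steps of this step's class 0 have the bond in C7-C4's place further along at the saddle point, 100 the one in C3-O9's place, and in 0 the two are level or no call can be made; in this step C3-O9 is the further along. A next step of this step's class has one point to allow for around the class's median: eight of ten or more of its steps keep within that. On the same geometries the more reliable ωB97M-V/def2-TZVP gives this step a barrier of 33.9 kcal/mol and a reaction energy of -10.3 kcal/mol. At ωB97M-V/def2-TZVP the median reaction energy for the oxidation of a sulfide or thiophene at sulfur by a peracid would be about -52 kcal/mol in place of -41.9 kcal/mol.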